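The bonds to be made and broken are named by the atom labels of the reaction as drawn, `C[C:7]#[C:4]C.Br[B:2](Br)[Br:6]>>C/[C:7](=[C:4](\C)[Br:6])[B:2](Br)Br`. The step drawn here, read from left to right, is a haloboration of an alkyne, boron and the halogen adding to one side over four centres. The left side holds two molecules. The alkyne `C[C:7]#[C:4]C` has a triple bond between C7 and C4, and each of these two carbons bears a methyl group. Boron tribromide `Br[B:2](Br)[Br:6]` has three bromine atoms on B2, of which Br6 is the atom that changes partner. The right side holds one molecule, `C/[C:7](=[C:4](\C)[Br:6])[B:2](Br)Br`, an alkenyl dibromoborane with a bromine atom on the alkene. New on the product side are C7-B2, which joins the boron to one alkyne carbon, and C4-Br6, which joins the bromine to the other. Gone is B2-Br6. C7-C4 is drawn triple on the left and double on the right. At the C7-C4 double bond of the product, the drawing places B2 and Br6 cis to each other, and the two methyl groups cis to each other as well. Each reaction energy is the difference between the separate, relaxed molecules of the two sides: what the product side has, less what the reactant side has; in this class two molecules become one; a single level serves throughout, B3LYP-D3(BJ)/def2-SVP in the gas phase, for geometries and harmonic frequencies too; free energies are for ideal gases at 298.15 K, each species at 1 atm. This step's reaction energy is -19.8 kcal/mol in electronic energy and -6.0 kcal/mol in free energy: a correction of +13.8 kcal/mol. By itself the entropy term is +11.9 kcal/mol: of two molecules' translation and rotation only one molecule's is left in the product; the rest of the correction, +1.9 kcal/mol, is zero-point energy and thermal enthalpy. Leaving the class aside and counting all 22,021 computed steps in which two molecules become one, none larger than 28 non-hydrogen atoms, the correction has a median of +18.1 kcal/mol, and four in five lie between +16.1 kcal/mol and +19.7 kcal/mol; so a step of no known class is estimated by its electronic reaction energy plus 18.1 kcal/mol, with 2.0 kcal/mol as the margin. That margin comes from the classes counted, most of them cycloadditions, and does not hold for every class: many steps that join two molecules add only about 15 kcal/mol. Set apart as this class, 62 counted steps show a median correction of +13.7 kcal/mol, with +12.6 kcal/mol to +14.6 kcal/mol for four in five; this step's own correction lies inside that range. To estimate the reaction energy in free energy of a further step of this class, add 13.7 kcal/mol to its electronic reaction energy and allow 1.1 kcal/mol (how far that range reaches from its median); it is the correction's spread that the margin measures: how accurate the reaction energy is at this level is another matter. Here the rule by the count of molecules yields -1.7 kcal/mol and the calculation -6.0 kcal/mol: a gap of 4.3 kcal/mol, outside that rule's margin of 2.0 kcal/mol. The class's rule on this step: -19.8 kcal/mol plus 13.7 kcal/mol gives -6.1 kcal/mol, 0.1 kcal/mol from the computed -6.0 kcal/mol, inside the class's margin of 1.1 kcal/mol; the nearer estimate is the class's.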